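At the reactant end of the path, before any bond has started to change, two separate molecules are present: `Fc1ccccc1[C:2]([CH:3]=[C:6]=[O:7])=[O:9]` and `C[C:5]#[CH:4]`. The reaction as drawn runs `Fc1ccccc1[C:2]([CH:3]=[C:6]=[O:7])=[O:9].C[C:5]#[CH:4]>>C[c:5]1[o:9][c:2](-c2ccccc2F)[cH:3][c:6](=[O:7])[cH:4]1`. As drawn, from left to right, this step is a [4+2] cycloaddition of an alpha-oxoketene with an alkyne to a 4H-pyran-4-one.

Take the ketene molecule to begin with. C2 is a ketone carbon: it has a double bond to O9, a single bond to C3 and a single bond to an aryl ring. That ring is a benzene ring with one fluorine, placed on the carbon next to the one that is joined to C2. C3 carries one hydrogen and has a double bond to C6, and C6 has a double bond to O7. This gives a chain of four atoms, O9, C2, C3 and C6, with O9 at one end and C6 at the other.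

The other molecule is propyne. C4 is the terminal alkyne carbon and carries one hydrogen. C5 is the inner alkyne carbon and carries the methyl group. A triple bond joins C4 and C5.

Two bonds form between the molecules. O9-C5 is one new bond, so the oxygen of the ketone ends up on the carbon with the methyl group. C6-C4 is the other new bond, so the central ketene carbon ends up on the carbon with the hydrogen. These two links close a ring of six members: O9, C2, C3, C6, C4 and C5.

No bond breaks outright, and no atom leaves. The drawn bonds inside the new ring are rearranged instead. C2-C3 rises to a double bond. O9-C2 drops to a single bond, and C3-C6 drops to a single bond as well. C5-C4 goes from a triple bond to a double bond.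

In the product, O9 is the ring oxygen, with C2 on one side and C5 on the other. C2 still carries the fluorinated aryl ring, and C5 still carries the methyl group. C6 is the carbonyl carbon of the ring, with O7 on it, and it stands between C3 and C4, each of which carries one hydrogen.

A bond's progress is the share made of its change in Wiberg bond order from end to end of the path; the energies, electronic, in the gas phase, at B3LYP-D3(BJ)/def2-SVP, count from the complex of the two partners. This step's barrier is 18.5 kcal/mol and its reaction energy -57.1 kcal/mol. The saddle point in numbers: O9-C5 2.33 Å (bond order 0.12) and C6-C4 1.98 Å (bond order 0.40). The 244 steps of its class, computed alike, have a median of 24% for how far the two forming bonds have come at the saddle point, and eight of ten lie between 15% and 27%; here it is 24% on the mean: this step lies inside that span. Of these steps the half with a reaction energy of -58.4 kcal/mol or under has its saddle points at a median of 23%, the other half at 25%: in this class the bonds have come less far at the saddle points of the more downhill steps; this step is of the less downhill half. Beside two other classes computed alike, from the most downhill on, each with its median reaction energy and the median of how far the bonds have come at its saddle points: this step's class, 244 steps: -58.4 kcal/mol, 24%; a cycloreversion of a primary ozonide to a carbonyl oxide and a carbonyl compound, 32 steps: -10.1 kcal/mol, 54%; a loss of dihydrogen from a cyclohexa-1,4-diene to an arene, 83 steps: -2.6 kcal/mol, 48%. Of every 100 steps of this step's class 0 have the bond in O9-C5's place further along at the saddle point, 67 the one in C6-C4's place, and in 33 the two are level or no call can be made; in this step C6-C4 is the further along. On a next step of this step's class allow for 9 points to either side of the class's median: eight of ten or more of its steps lie within that; less far the more downhill that next step is.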